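Question: for the step `C[C:1]#[N+:8][C-:5](CC#N)[CH:4]=[CH2:7]>>C[C:1]1=[N:8][C:5](CC#N)=[CH:4][CH2:7]1`, which bonds change, how far have they come at the transition state, how high is the barrier and where does the step end?

C1 carries a methyl group and a triple bond to N8, the atom with the formal positive charge. N8 is joined to C5, the atom with the formal negative charge. C5 carries a cyanomethyl group and a vinyl group, made up of C4 and its methylene end, C7. The step drawn here, read from left to right, is a 1,5-electrocyclisation of a C-vinyl nitrile ylide. The product `C[C:1]1=[N:8][C:5](CC#N)=[CH:4][CH2:7]1` holds a five-membered ring. One bond forms, C1-C7, and none is drawn as breaking. In the same step, C5-C4 rises to a double bond and C4-C7 drops to a single bond, while C1-N8 goes from a triple bond to a double bond. C5-N8 is drawn single on both sides.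

How far has the new bond come at the transition state, what has happened to its neighbours there, and what charges stand at its two ends? The charges are IAO charges and the bond orders are of Wiberg's kind, in the IAO basis, at B3LYP-D3(BJ)/def2-SVP.

The optimised transition state has C1-C7 measuring 2.44 Å at the transition state, on the way to C1-C7 measuring 1.52 Å at the product end of the path. The new bond shows a bond order of 0.32 for C1-C7 at the transition state. C1-C7 stands at 24% of its change in bond order. The transition state is early, and the path runs in one stage. The neighbouring bonds of the ring stand at a bond order of 1.32 for C5-C4 at the transition state, a bond order of 1.58 for C4-C7 and a bond order of 1.93 for C1-N8. The bond drawn single on both sides has a bond order of 1.35 for C5-N8. The saddle point has a single imaginary frequency of 394i cm-1.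

The charges at one end of the new bond are -0.01 e on C1 at the reactant end of the path and 0.07 e on C1 at the transition state. At the other end stand -0.30 e on C7 at the reactant end of the path and -0.32 e on C7 at the transition state.

How high is the barrier? In answer, what follows is electronic energy at ωB97M-V/def2-TZVP on geometries from B3LYP-D3(BJ)/def2-SVP in the gas phase wherever nothing else is named, with each barrier counted from the minimum at the reactant end of the path. The ring closure faces a barrier in electronic energy above the minimum at the reactant end of the path at ωB97M-V/def2-TZVP//B3LYP-D3(BJ)/def2-SVP in the gas phase that comes to 8.7 kcal/mol. What does a polar continuum do to this climb? Going from the gas phase to the SMD (solvation model based on density) continuum model of acetonitrile at B3LYP-D3(BJ)/def2-SVP, in electronic energy, moves the barrier, counted from the reactant at its lowest located minimum, by 0.6 kcal/mol, which counts as about the same.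

Where does the step end? The closed ring lies at a reaction energy of -53.4 kcal/mol in electronic energy between the minima at the two ends of the path at ωB97M-V/def2-TZVP//B3LYP-D3(BJ)/def2-SVP in the gas phase.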